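Let us start with what the board has to show, `CC(C)(CC#N)[C:3]#[CH:8]` meeting `C[S:6][OH:9]`. O9-H9 breaks whichever way this goes, and H9 and S6 each need a carbon of the triple bond, C3 or C8. Look at those two carbons as drawn. C3 is joined to the carbon that bears two methyl groups and the cyanomethyl arm, while C8 carries a hydrogen of its own. S6 carries a methyl group and O9, and O9 carries H9.

That gives a fork with two branches. One branch is `CC(C)(CC#N)[C:3]#[CH:8].C[S:6][OH:9]>>CC(C)(CC#N)[C:3](=[CH2:8])[S@:6](C)=[O:9]`: C3-S6 forms, C8-H9 forms, O9-H9 breaks, and the product is `[CH2:8]=[C:3]([S@:6](C)=[O:9])C(C)(C)CC#N`, with S6 and the carbon chain both on C3 and a methylene end at C8. The other branch is `CC(C)(CC#N)[C:3]#[CH:8].C[S:6][OH:9]>>CC(C)(CC#N)/[CH:3]=[CH:8]/[S@@:6](C)=[O:9]`: C8-S6 forms, C3-H9 forms, O9-H9 breaks, and the product is `C[S@@:6](=[O:9])/[CH:8]=[CH:3]/C(C)(C)CC#N`, with S6 on C8 and the former H9 on C3. In both products what remains of the triple bond is a double bond, and O9 stays on sulfur, with S6-O9 going from a single to a double bond. Same three kinds of change, opposite carbons. We call the branches the C3-S6 path and the C8-S6 path from here on.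

What do we want to know? How far have the bonds come at each transition state? How high is each barrier above the separated molecules? What charge does sulfur carry at each saddle point? Before any of that, a word on conventions: the charges are IAO charges and the bond orders are of Wiberg's kind, in the IAO basis, at B3LYP-D3(BJ)/def2-SVP.

Take the C3-S6 path, and the optimised structure has 1.44 Å for C8-H9 and 2.41 Å for C3-S6 and 1.16 Å for O9-H9 at the transition state of the sulfur at more substituted carbon path. What about the hydrogen, on its way from O9 to C8? At the transition state of the sulfur at more substituted carbon path, O9-H9 and C8-H9 are about equally far along. Now the C8-S6 path, where the hydrogen is on its way from O9 to C3. Computed, this one has 1.47 Å for C3-H9 and 2.34 Å for C8-S6 and 1.15 Å for O9-H9 at the transition state of the sulfur at less substituted carbon path. And the hydrogen here? O9-H9 and C3-H9 are about equally far along at the transition state of the sulfur at less substituted carbon path.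

With both saddle points in hand, we ask how high they stand. What follows is electronic energy at ωB97M-V/def2-TZVP on geometries from B3LYP-D3(BJ)/def2-SVP in the gas phase, with each barrier counted from the separated molecules, wherever nothing else is named. In the calculation, going from the sulfur at more substituted carbon path to the sulfur at less substituted carbon path raises the barrier in electronic energy above the separated molecules at ωB97M-V/def2-TZVP//B3LYP-D3(BJ)/def2-SVP in the gas phase by 1.3 kcal/mol, from 13.0 kcal/mol to 14.3 kcal/mol. The sulfur at more substituted carbon path is favoured over the sulfur at less substituted carbon path, of the paths computed. Our geometries come with energies of their own, and there the barrier in electronic energy above the separated molecules at B3LYP-D3(BJ)/def2-SVP in the gas phase on the sulfur at less substituted carbon path, 8.6 kcal/mol, is higher than that on the sulfur at more substituted carbon path, 6.5 kcal/mol. Turning to the products, the reaction energy in electronic energy between the separate, relaxed molecules of the two sides at ωB97M-V/def2-TZVP//B3LYP-D3(BJ)/def2-SVP in the gas phase on the sulfur at more substituted carbon path, -28.2 kcal/mol, is higher than that on the sulfur at less substituted carbon path, -31.6 kcal/mol.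

Where does each saddle point stand along its path? The transition state of the sulfur at more substituted carbon path is central. The transition state of the sulfur at less substituted carbon path is early.

Next, the O9 end of the hydrogen transfer. The two paths are about the same in the O9-H9 distance, the charge on O9 and the charge on H9, all at the transition state. Our attention goes to the two carbons of the triple bond and to sulfur. On the C3-S6 path the carbons show a charge of -0.35 e on C8 at the transition state of the sulfur at more substituted carbon path and a charge of -0.04 e on C3. On the C8-S6 path the same question brings a charge of -0.18 e on C3 at the transition state of the sulfur at less substituted carbon path and a charge of -0.23 e on C8. For S6, the charge on S6 at the transition state of the sulfur at more substituted carbon path, 0.60 e, is more negative than that at the transition state of the sulfur at less substituted carbon path, 0.64 e. Does the charge on S6 at the transition state go along with the barrier here?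

In this pair the lower barrier in electronic energy above the separated molecules at ωB97M-V/def2-TZVP//B3LYP-D3(BJ)/def2-SVP in the gas phase goes with the less positive charge on S6 at the transition state.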